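Which groups sit on the atoms that react? Put the reaction in front of you: `[cH:8]1[cH:3][n:11][n:9][cH:10][n:4]1.C[Si](C)(C)[C:5](C)=[CH2:7]>>C[Si](C)(C)[C@@:5]1(C)[C@H:10]2[N:9]=[N:11][C@H:3]([CH:8]=[N:4]2)[CH2:7]1`. Take the alkene, `C[Si](C)(C)[C:5](C)=[CH2:7]`, whose two alkene carbons are C5 and C7. C5 bears a methyl group and a trimethylsilyl group, so it has no hydrogen. C7 is a plain methylene end with two hydrogens and no other group. Now the azine, `[cH:8]1[cH:3][n:11][n:9][cH:10][n:4]1`. It is a six-membered ring of three nitrogens and three carbons, and each of the three carbons bears one hydrogen. Walk round it and you meet C8, C3, N11, N9, C10 and N4, and then C8 again. Which of these atoms do you watch? C3 and C10, with two ring atoms between them whichever way round you go. C3 has N11 on one side and C8 on the other. C10 sits between two nitrogens, N9 and N4.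

The step drawn here, read from left to right, is a Diels-Alder reaction of an azine with an alkene.

What does that mean for you, bond by bond? Two bonds form: C3-C7 and C10-C5. The methylene end C7 goes to C3, and C5, the carbon with the two groups, goes to C10. C7-C5 drops to a single bond. And inside the azine ring? C3-N11, N9-C10, C8-C3 and C10-N4 drop to single bonds, while N11-N9 and C8-N4 rise to double bonds. Does any atom leave? None does: every atom of both partners stands in the product, `C[Si](C)(C)[C@@:5]1(C)[C@H:10]2[N:9]=[N:11][C@H:3]([CH:8]=[N:4]2)[CH2:7]1`. What has become of C3 and C10? Each now carries four single bonds: C3 to N11, C8, C7 and its hydrogen, C10 to N9, N4, C5 and its hydrogen. They are the two bridgeheads of a bicycle, and three bridges of two atoms each run between them. One bridge is N11 and N9, joined by a double bond. Another is C8 and N4, also joined by a double bond. The remaining one is C7 and C5, joined by a single bond. And the groups? C5 keeps its methyl group and its trimethylsilyl group, and it stands directly on the bridgehead C10. C7 keeps its two hydrogens and stands directly on the bridgehead C3.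

Energies are electronic, at B3LYP-D3(BJ)/def2-SVP in the gas phase, counted from the complex of the two partners; how far a bond has come means the share made of its change in Wiberg bond order between the path's two ends. The step has a barrier of 21.6 kcal/mol and a reaction energy of -5.6 kcal/mol. The saddle point has C3-C7 at 2.07 Å (bond order 0.45) and C10-C5 at 2.19 Å (bond order 0.37). 44%: so far, on the mean, the two forming bonds have come at the saddle point; over 210 steps of the class, computed alike, the median is 42%, and the middle eight tenths run from 39% to 44%: this step lies at the upper edge of that span, within a point of its end. These steps split at their median reaction energy, -7.0 kcal/mol: the more downhill half has its saddle points at a median of 41%, the other half at 43%: in this class the bonds have come less far at the saddle points of the more downhill steps; this step is of the less downhill half. The 87 classes computed alike, cut in three by their median reaction energies: in the most downhill third (-107.9 kcal/mol to -31.5 kcal/mol) the classes' saddle points lie at a median of 27%, in the middle third at 39%, in the third at the uphill end (-9.5 kcal/mol to +39.7 kcal/mol) at 51%; this step's class, at -7.0 kcal/mol, is of the last third; for related steps textbooks know this direction, the more downhill the earlier the saddle point, as the Hammond postulate. A next step of this step's class has 3 points to allow for around the class's median: eight of ten or more of its steps keep within that; less far the more downhill that next step is. With the geometries unchanged, a better level, ωB97M-V/def2-TZVP, gives this step a reaction energy of -11.6 kcal/mol. At ωB97M-V/def2-TZVP the median reaction energy for this step's class would be about -13 kcal/mol in place of -7.0 kcal/mol.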